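Question: for the step `C[O:7][C@@H:6](C)[C@@:3](C)(N)[OH:2]>>C[O:7][C@@:3](C)(N)[C@@H:6](C)[OH:2]`, how high is the barrier, how long are the bonds from O2 to its two carbons at the transition state, and where on the path does that transition state sit?

What could the forecaster see, and what not? It saw the reactant `CO[C@@H](C)[C@@](C)(N)O` and the product `CO[C@@](C)(N)[C@@H](C)O`, the list of bonds that change, the method and the medium. It saw no energy, no distance and no bond order of the calculation.

The drawn structures say this much. In the reactant C3 bears the hydroxyl oxygen O2, an amino group and a methyl group. Its neighbour C6 bears the methoxy oxygen O7, a methyl group and a hydrogen. In the product the two oxygens have changed places. C3-O2 breaks and C6-O7 breaks. C6-O2 forms and C3-O7 forms. The reacting atoms C3, C6, O2 and O7 form a ring of four atoms at the transition state.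

The forecaster reasoned that each oxygen would be partly bonded to both carbons while the two oxygens pass each other. It expected such an exchange to be costly, since two strong carbon-oxygen bonds would be partly broken at once with no catalyst to help. The forecaster thought that the amino nitrogen on C3 would stabilise positive character there as O2 departs, and that this should ease the loosening of that bond. It expected C6 to give its leaving oxygen no comparable help. The forecaster inferred that the oxygens should stay closer to C3 and be further from C6. For O2 it therefore expected the breaking bond to C3 to be the shorter of the two contacts and the forming bond to C6 to be the longer. The forecaster judged that the overall change should be almost thermoneutral, since each side has one oxygen on the amino-bearing carbon and one on the secondary carbon. With no driving force either way, it expected a transition state near the middle of the path.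

Now the calculation, beginning with geometry. The saddle point is identified by a single imaginary frequency of 693i cm-1. The bond that O2 gives up starts from a C3-O2 distance of 1.43 Å at the reactant end of the path, and the optimised saddle point has a C3-O2 distance of 2.07 Å at the transition state. On this bond, the forecast of 1.95 Å for C3-O2 is 0.12 Å shorter than the calculated value and counts as a hit. The bond that O2 makes to the neighbouring carbon ends as a C6-O2 distance of 1.41 Å at the product end of the path, and on the way there the computed structure shows a C6-O2 distance of 1.87 Å at the transition state. The forecast of 2.05 Å for C6-O2 is 0.18 Å longer than the calculated value. Side by side, C6-O2 at the transition state, 1.87 Å, is shorter than C3-O2, 2.07 Å. The methoxy oxygen completes the ring with a C6-O7 distance of 1.97 Å at the transition state and a C3-O7 distance of 2.24 Å. The forecast that the oxygens would stay closer to C3, with C3-O2 shorter than C6-O2, does not hold: both lie closer to C6.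

How much of each bond is there at that point? A convention comes before the answer: by bond order is meant the Wiberg bond order in the IAO basis, by charge the IAO charge, at B3LYP-D3(BJ)/def2-SVP. For the two bonds of O2, C3-O2 has covered 75% of the way to its product bond order at the transition state, and C6-O2 has covered 44% of the way to its product bond order. For the two bonds of O7, C6-O7 has covered 65% of the way to its product bond order, and C3-O7 has covered 12% of the way to its product bond order. As for the sequence at C3, along the path C3-O2 changes before C3-O7. The motion across the saddle point can be divided among the four bonds: C6-O2 makes up 42% of the stretching of the four forming and breaking bonds in the imaginary mode, and C6-O7 makes up 41% of the stretching of the four forming and breaking bonds in the imaginary mode. Over the whole ring, the four forming and breaking bonds have made 49% of their change in bond order on average at the transition state. Concerning the place of the saddle point on the path, the blind forecast that the transition state would be central holds: the transition state is central.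

The energies remain, and they need their convention too: the level is M06-2X/def2-TZVP//B3LYP-D3(BJ)/def2-SVP in the gas phase and the energies are given in electronic energy, unless something else is named; a barrier is counted from the minimum at the reactant end of the path. Between the two ends the calculation finds a reaction energy in electronic energy between the minima at the two ends of the path at M06-2X/def2-TZVP//B3LYP-D3(BJ)/def2-SVP in the gas phase that comes to -2.7 kcal/mol. The climb to the four-membered ring comes out as a barrier of 80.0 kcal/mol in electronic energy above the minimum at the reactant end of the path at M06-2X/def2-TZVP//B3LYP-D3(BJ)/def2-SVP in the gas phase. For this height, the blind forecast of 48.0 kcal/mol for the barrier in electronic energy above the minimum at the reactant end of the path at M06-2X/def2-TZVP//B3LYP-D3(BJ)/def2-SVP in the gas phase lies 32.0 kcal/mol under the calculated value.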